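Exam question: trace the reaction `CC(=O)[N-:5]/[N+:8](C)=[N:7]/C(F)(F)F.Br[C:4]#[CH:3]>>CC(=O)[N:5]1[N:8](C)[N:7](C(F)(F)F)[CH:3]=[C:4]1Br` from the reactant end of its path to the product end.

The ring of atoms in which the bonds change has five members: N5, N8, N7, C3 and C4. Three of them are the nitrogen chain of `CC(=O)[N-:5]/[N+:8](C)=[N:7]/C(F)(F)F`. N5 carries the acetyl group and a formal negative charge, N8 carries the methyl group and a formal positive charge, and N7 carries the trifluoromethyl group and is drawn with a double bond to N8. The other two atoms are the carbons of `[CH:3]#[C:4]Br`, joined by a triple bond: C4 carries the bromine and C3 carries the hydrogen. Two bonds form, N7-C3 and N5-C4. Read from the labels, this joins the hydrogen-bearing carbon to the nitrogen with the trifluoromethyl group, and the bromine-bearing carbon to the nitrogen with the acetyl group. N8 stands between N5 and N7 in both drawings, and the two new bonds close the chain through the two carbons. On the right of the arrow the drawing has no formal charge left, N7-N8 drops to a single bond, and C3-C4 is drawn as a double bond. The acetyl group, the methyl group, the trifluoromethyl group and the bromine all stay outside the ring. As drawn, from left to right, this step is a 1,3-dipolar cycloaddition of an azimine to an alkyne.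

Three things are open: where the transition state lies on the path, how high it stands, and how far the two forming bonds have come there. For the energies, what follows is electronic energy at B3LYP-D3(BJ)/def2-SVP in the gas phase wherever nothing else is named, with each barrier counted from the complex of the two partners. For the bonds, the charges are IAO charges and the bond orders are of Wiberg's kind, in the IAO basis. Along the path the bonds change in one stage.

The atoms to look at are the two pairs that must meet, N7 with C3 and N5 with C4. At 3% of the stretch of the path in which the bonds change the electronic energy at B3LYP-D3(BJ)/def2-SVP in the gas phase is 7.7 kcal/mol above the complex of the two partners, with N7-C3 at 2.49 Å (bond order 0.07), N5-C4 at 2.77 Å (0.05).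

Where does the transition state lie? The transition state lies at 40% of the stretch of the path in which the bonds change. How high does it stand? The calculation finds a barrier in electronic energy above the complex of the two partners at B3LYP-D3(BJ)/def2-SVP in the gas phase that comes to 15.0 kcal/mol. Beside it stands a barrier in electronic energy above the complex of the two partners at ωB97M-V/def2-TZVP//B3LYP-D3(BJ)/def2-SVP in the gas phase that comes to 20.1 kcal/mol. How far have the two forming bonds come there? The two forming bonds have made 29% of their change in bond order at the transition state, on average: by that measure (under 40% early, over 60% late) it is early; where it lies on the way, in per cent of the stretch, is another measure.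

Now N7 and C3 again, and N5 and C4. At 49% of the stretch of the path in which the bonds change the electronic energy at B3LYP-D3(BJ)/def2-SVP in the gas phase is 14.0 kcal/mol above the complex of the two partners, with N7-C3 at 1.95 Å (bond order 0.48), N5-C4 at 2.26 Å (0.33).

The point at 49% of that stretch is not the path's end: its energy stands 75.3 kcal/mol above the minimum at the product end of the path. The computed step has a reaction energy of -61.3 kcal/mol in electronic energy between the minima at the two ends of the path at B3LYP-D3(BJ)/def2-SVP in the gas phase.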